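Notes to self on this hydrogen shuffle. Start from the drawing: `CC(N)([C:6](C)=[O:4])[CH2:1][OH:5]>>CC(N)([CH:6](C)[OH:4])[CH:1]=[O:5]`. The reactant `C[C:6](=[O:4])C(C)(N)[CH2:1][OH:5]` has a quaternary carbon in the middle that carries a methyl group, an amino group and the two reacting arms. One arm is a ketone: C6 is doubly bonded to O4 and bears a methyl group. The other arm is a hydroxymethyl group: C1 carries H1 and the hydroxyl oxygen O5, and O5 carries H5. In the product `C[CH:6]([OH:4])C(C)(N)[CH:1]=[O:5]` the roles are swapped, with a secondary alcohol at C6 and an aldehyde at C1.

Bookkeeping of the bonds. C6-H1 forms and O4-H5 forms. C1-H1 breaks and O5-H5 breaks. C1-O5 rises to a double bond, and C6-O4 drops to a single bond. Two hydrogens move, one from carbon to carbon and one from oxygen to oxygen. At the transition state the reacting atoms form a ring of six atoms.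

What would one expect from the drawing alone? The forecaster reasoned that both transfers run through one cyclic arrangement, and it reasoned that nothing along the way could settle as a stable intermediate, so the path should run in one stage. The forecaster judged the swap of a ketone and primary alcohol for an aldehyde and secondary alcohol to be close to thermoneutral, so the transition state should be central. The forecaster thought an uncatalysed carbon-to-carbon hydride shift costly, though it thought the accompanying proton shift would help at both ends, and on these two considerations it guessed its barrier. On the sequence, the forecaster expected the oxygen-to-oxygen proton move to be easy, so O4-H5 should change before C1-H1.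

Now the calculation, walked from the reactant end. Conventions for these notes: energies are given in electronic energy at B3LYP-D3(BJ)/def2-SVP in the gas phase, unless something else is named, and a barrier is counted from the minimum at the reactant end of the path; bond orders are Wiberg bond orders in the IAO basis.

The thing to look at near the start is where H5 stands between the two oxygens and where H1 stands between the two carbons. 3% into the stretch of the path in which the bonds change, the electronic energy at B3LYP-D3(BJ)/def2-SVP in the gas phase stands at 14.2 kcal/mol above the minimum at the reactant end of the path; C6-H1 is 2.15 Å long (bond order 0.01), O4-H5 is 1.60 Å long (0.13), C1-H1 is 1.11 Å long (0.92), O5-H5 is 0.99 Å long (0.74).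

Next question: where on this stretch is the top? In the calculation, the transition state comes at 50% of the stretch of the path in which the bonds change. On its position, the blind forecast that the transition state would be central holds: judged by how far the bond changes have come, the transition state is central.

How high is the top? The climb comes out as a barrier of 53.9 kcal/mol in electronic energy above the minimum at the reactant end of the path at B3LYP-D3(BJ)/def2-SVP in the gas phase. A single-point check on the same geometry gives a barrier of 56.5 kcal/mol in electronic energy above the minimum at the reactant end of the path at ωB97M-V/def2-TZVP//B3LYP-D3(BJ)/def2-SVP in the gas phase. The blind forecast of 40.0 kcal/mol for the barrier in electronic energy above the minimum at the reactant end of the path at B3LYP-D3(BJ)/def2-SVP in the gas phase came out 13.9 kcal/mol too low.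

Which hydrogen goes when? For the proton pair, O4-H5 is half changed at 38% of the stretch of the path in which the bonds change, and O5-H5 is half changed at 38% of that stretch. For the hydride pair, C1-H1 is half changed at 51% of that stretch, and C6-H1 is half changed at 55% of that stretch. For the two new bonds, along the path C6-H1 lags behind O4-H5. Concerning the sequence of proton and hydride, the blind forecast that O4-H5 would change before C1-H1 along the path has the numbers leaning in its favour: they put O4-H5 ahead, though not by enough on every measure for a firm call.

As to the profile as a whole, the forecast that the path would run in one stage holds: the path runs in one stage.

Last stop is the product end, where the same four distances are worth reading again for both hydrogens. 99% into the stretch of the path in which the bonds change, the electronic energy at B3LYP-D3(BJ)/def2-SVP in the gas phase stands at 24.1 kcal/mol above the minimum at the reactant end of the path; C6-H1 is 1.13 Å long (bond order 0.87), O4-H5 is 0.97 Å long (0.78), C1-H1 is 1.98 Å long (0.04), O5-H5 is 1.71 Å long (0.09).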